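`C[C:8](O)=[O:1].C/[CH:3]=[CH:7]\N`

The labels C8, O1, C3 and C7 mark the atoms whose bonds have to be made and broken in `C[C:8](O)=[O:1].C/[CH:3]=[CH:7]\N>>C[C:8]1(O)[O:1][CH:3](C)[CH:7]1N`. The steps classed with this one are steps that start from two molecules, taken from a public data set and computed anew; they share one pattern of bonds with it: a carbon-carbon bond forms, a carbon-oxygen bond forms, a carbon-carbon double bond becomes a single bond and a carbon-oxygen double bond becomes a single bond. Of a structure only the changing bonds, and which of them have an atom in common, decide on membership; 10 non-hydrogen atoms is the largest member's size.

Acetic acid supplies C8, its carboxyl carbon, which bears a methyl group and a hydroxyl group and has O1 as its doubly bonded oxygen. The other molecule is an alkene with an amino group on C7 and a methyl group on C3, and each of these two carbons also bears one hydrogen. As drawn, the amino and methyl groups stand on the same side of the double bond. The new bond C8-C7 joins the carboxyl carbon to the amino-bearing alkene carbon. The new bond O1-C3 joins the carbonyl oxygen to the methyl-bearing alkene carbon. C7-C3 drops to a single bond, and C8-O1 drops to a single bond. At the saddle point the reacting atoms make up a ring of four atoms. The product holds a four-membered ring of three carbons and one oxygen, in which C8 now bears the methyl and hydroxyl groups, C3 a methyl group and a hydrogen, and C7 the amino group and a hydrogen.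

Barriers from the separated molecules, in electronic energy, in the gas phase, on geometries optimised at B3LYP-D3(BJ)/def2-SVP. +1.1 kcal/mol: by so much this step's barrier moves from B3LYP-D3(BJ)/def2-SVP, 62.7 kcal/mol, to ωB97M-V/def2-TZVP, 63.8 kcal/mol. The 193 steps of its class computed alike show +1.0 kcal/mol in the median for that change, eight of ten between -0.5 kcal/mol and +3.1 kcal/mol: this step lies inside that span. The class moves by +1.0 kcal/mol in the median, by less than its allowance; on a single step the median may help or not; for a next step computed alike expect the barrier at ωB97M-V/def2-TZVP within 2.1 kcal/mol of its barrier at B3LYP-D3(BJ)/def2-SVP plus the class's median: in the class itself that held for eight of ten or more of the steps. If nothing is added, this step's barrier at B3LYP-D3(BJ)/def2-SVP is 1.1 kcal/mol off the one at ωB97M-V/def2-TZVP; the class's median added gives a sum of 63.7 kcal/mol, 0.1 kcal/mol away: within the allowance. The 193 steps counted include this step.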